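`C1C[N+:3]([O-:6])=[CH:2]C1.C[C:8](C(F)(F)F)=[CH2:5]>>C[C@:8]1(C(F)(F)F)[C@H:2]2CCC[N:3]2[O:6][CH2:5]1`

`C1C[N+:3]([O-:6])=[CH:2]C1.CO[C:8](C)=[CH2:5]>>CO[C@@:8]1(C)[C@H:2]2CCC[N:3]2[O:6][CH2:5]1`

One class holds both reactions shown: taken from left to right as drawn, either one is a 1,3-dipolar cycloaddition of a nitrone to an alkene.

One group is swapped between these two drawings: the trifluoromethyl member has a trifluoromethyl group on C8, and the methoxy member has a methoxy group there. On the left-hand side of each reaction stand two separate molecules. One is the same cyclic nitrone in both, a five-membered ring with a C2-N3 double bond, a positive charge on N3 and a negatively charged oxygen, O6, on that nitrogen. The other is an alkene: a terminal methylene carbon, C5, double-bonded to C8, which also bears a methyl group. On the right-hand side stands one molecule with two five-membered rings that share C2-N3. Both reactions make the same two new bonds: C2-C8 forms and O6-C5 forms, closing a new ring of C2, N3, O6, C5 and C8. C2-N3 drops to a single bond, C8-C5 drops to a single bond, and the charges on N3 and O6 are gone. As drawn, no pair of atoms bonded on the left stands unbonded on the right. The changed group stands directly on C8, an atom whose bonds change: on the left it is attached to an alkene carbon, on the right to a ring carbon bonded to C2 and C5.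

At neither level is a structure relaxed again: reactants and products stand as optimised at B3LYP-D3(BJ)/def2-SVP; right-hand side less left-hand side, taken between the separate, relaxed molecules of the two sides: that is either member's reaction energy; lower means further towards the negative; at 1.0 kcal/mol or less apart, two reaction energies are too close to call; only the level changes; the reaction energies stay electronic and in the gas phase.

At B3LYP/def2-SVP the trifluoromethyl member shows a reaction energy of -18.7 kcal/mol, the methoxy member one of -11.8 kcal/mol, so that the trifluoromethyl member lies 6.9 kcal/mol lower.

For the reaction energy at B3LYP-D3(BJ)/def2-SVP the calculation returns -27.0 kcal/mol for the trifluoromethyl member and -20.7 kcal/mol for the methoxy member, so that the trifluoromethyl member lies 6.3 kcal/mol lower.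

Run the methoxy member's reaction forwards and the trifluoromethyl member's backwards, on paper: the energy of that exchange is the methoxy member's reaction energy less the trifluoromethyl member's.

The shifts from B3LYP/def2-SVP to B3LYP-D3(BJ)/def2-SVP are -8.3 kcal/mol (the trifluoromethyl member) and -8.9 kcal/mol (the methoxy member); with its sign, the difference is +6.9 kcal/mol before and +6.3 kcal/mol after the change, 0.6 kcal/mol apart.

In this class, where 542 pairs of 654 reactions are counted, this change of level shifts a reaction energy by 7.2 kcal/mol and the difference within a pair by 0.6 kcal/mol, median sizes; in eight pairs out of ten the difference changes by at most 1.2 kcal/mol; for the 382 pairs that can be ranked at B3LYP/def2-SVP, the ranking at B3LYP-D3(BJ)/def2-SVP is the same in 344, reversed in 2 and too close to call in 36; this pair is one of the pairs counted for the class.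

Looking ahead to the next pair of this class, take the difference as it stands at B3LYP/def2-SVP and use that value at B3LYP-D3(BJ)/def2-SVP: eight pairs out of ten stay within 1.2 kcal/mol; in 344 of the 382 ranked pairs the lower member stays the same; for a single reaction energy the median shift is 7.2 kcal/mol: at least twice a difference's 0.6 kcal/mol; whether either level is right in itself, these counts do not say.

This pair's own difference changes by 0.6 kcal/mol between the two settings, within the rule's 1.2 kcal/mol; the ranking is the same both times: the trifluoromethyl member lies lower at B3LYP/def2-SVP and at B3LYP-D3(BJ)/def2-SVP.

How often such an estimate holds was counted on some computed cases of the class; for further cases it may hold less often.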